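`CC[N:6]=[N+:1]=[N-:5].Fc1ccccc1[C:4]#[CH:3]`

Five reacting atoms form the ring at the transition state, whichever way the two molecules meet: N6, N1 and N5 from `CC[N:6]=[N+:1]=[N-:5]`, and C3 and C4 from `Fc1ccccc1[C:4]#[CH:3]`. Reading the azide: N6 carries the ethyl group, N1 is the central nitrogen and N5 is the terminal one. On the alkyne, C4 carries the fluorophenyl ring and C3 carries the hydrogen. Each end of the azide has to find one alkyne carbon, and there are exactly two ways to pair them up.

Pairing one, named substituted carbon at terminal nitrogen: `CC[N:6]=[N+:1]=[N-:5].Fc1ccccc1[C:4]#[CH:3]>>CC[n:6]1[n:1][n:5][c:4](-c2ccccc2F)[cH:3]1`. Here N6-C3 and N5-C4 form, and the product is `CCn1cc(-c2ccccc2F)nn1`. Pairing two, named substituted carbon at substituted nitrogen: `CC[N:6]=[N+:1]=[N-:5].Fc1ccccc1[C:4]#[CH:3]>>CC[n:6]1[n:1][n:5][cH:3][c:4]1-c1ccccc1F`. Here N6-C4 and N5-C3 form, and the product is `CC[n:6]1[n:1][n:5][cH:3][c:4]1-c1ccccc1F`. Both products hold a ring of five atoms, three nitrogens and two carbons. In the product of pairing two, N6 is bonded directly to C4. The ethyl group and the fluorophenyl ring are on neighbouring ring atoms there. In the product of pairing one, C3 stands between C4 and N6.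

One convention to keep in mind for what comes: by bond order is meant the Wiberg bond order in the IAO basis, at B3LYP-D3(BJ)/def2-SVP. Both pairings start from the same two molecules. Open questions for these notes: How long is each new bond at each saddle point? How far has each path come by then? How high is each barrier, and how large is the gap? What sets the two saddle points apart?

Start with pairing one. The optimised saddle point has 2.08 Å for N6-C3 and 2.31 Å for N5-C4 at the transition state of the substituted carbon at terminal nitrogen path. Now pairing two, where the same two carbons have swapped partners: the calculation finds 2.24 Å for N6-C4 and 2.12 Å for N5-C3 at the transition state of the substituted carbon at substituted nitrogen path. As for the position along each path, the transition state is early in both paths.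

For the heights of the two saddle points, here the level is ωB97M-V/def2-TZVP//B3LYP-D3(BJ)/def2-SVP in the gas phase, energies are told in electronic energy and a barrier is measured from the separated molecules, save where something else is named. Setting the two paths side by side, going from the substituted carbon at substituted nitrogen path to the substituted carbon at terminal nitrogen path raises the barrier in electronic energy above the separated molecules at ωB97M-V/def2-TZVP//B3LYP-D3(BJ)/def2-SVP in the gas phase by 1.5 kcal/mol, from 18.2 kcal/mol to 19.7 kcal/mol. On those barriers, the substituted carbon at substituted nitrogen path is favoured over the substituted carbon at terminal nitrogen path, of the paths computed.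

What sets the two saddle points apart? Start with what they share: the two paths are about the same in the mean share of their change in bond order that the two forming bonds have made and the synchronicity, all at the transition state. Next, the lengths inside each ring. Which new bond is the shorter one in each? On pairing one, N6-C3 at the transition state of the substituted carbon at terminal nitrogen path, 2.08 Å, is shorter than N5-C4, 2.31 Å. On pairing two, N5-C3 at the transition state of the substituted carbon at substituted nitrogen path, 2.12 Å, is shorter than N6-C4, 2.24 Å. Note to self: put the two labels named there side by side and check which carbon they share.

Now the products, where the ring is complete. The reaction energy in electronic energy between the separate, relaxed molecules of the two sides at ωB97M-V/def2-TZVP//B3LYP-D3(BJ)/def2-SVP in the gas phase on the substituted carbon at substituted nitrogen path, -75.5 kcal/mol, is higher than that on the substituted carbon at terminal nitrogen path, -78.1 kcal/mol. One question is left for later reading: how far does the gap between the barriers hang on the method? The barrier in electronic energy above the separated molecules at B3LYP-D3(BJ)/def2-SVP in the gas phase on the substituted carbon at substituted nitrogen path, 11.9 kcal/mol, is lower than that on the substituted carbon at terminal nitrogen path, 14.5 kcal/mol.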